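Start with what sits on the reacting atoms in `C/[N+:3]([CH2-:5])=[CH:7]/[C:8](C)=O.FC(F)[C:2]#[CH:9]>>C[N:3]1[CH2:5][CH:9]=[C:2](C(F)F)[C@H:7]1[C:8](C)=O`. C7 bears one hydrogen and the acetyl group, whose carbonyl carbon is C8. C5 is a methylene end. Both are joined to N3, which also carries a methyl group. On the alkyne, C2 carries the difluoromethyl group and C9 carries a hydrogen. As drawn, from left to right, this step is a 1,3-dipolar cycloaddition of an azomethine ylide to an alkyne. Partner A is `[CH2-:5]/[N+:3](C)=[CH:7]\[C:8](C)=O`, which bears N3, C5, C7 and C8, and partner B is `[CH:9]#[C:2]C(F)F`, which bears C2 and C9. Two bonds form: C7-C2 and C5-C9. The product as drawn holds a five-membered ring.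

What can be said before any calculation? The forecaster reasoned that C5 would be the most nucleophilic end of the dipole. It judged that the acetyl group would draw electron density from C7 and weaken that end. It reasoned that the difluoromethyl group would polarise the triple bond and leave C9 the better electrophilic end. It argued that substituents on both C7 and C2 would hold that bond back. The forecaster concluded that C5-C9 should be further along than C7-C2 at the transition state. It expected a short C5-C9 distance and a long C7-C2 distance. For the barrier, the forecaster reasoned that the fluorinated group should help and that the acetyl group and the bending of the linear alkyne should cost something.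

A sceptic wants the geometry next. What do the forming bonds measure at the saddle point? The optimised structure has C7-C2 at 2.54 Å and C5-C9 at 2.34 Å at the transition state. At the other end of the path the ring has C7-C2 at 1.52 Å at the product end of the path and C5-C9 at 1.50 Å. The blind forecast of 2.60 Å for C7-C2 at the transition state is 0.06 Å longer than the calculated value and counts as a hit. The forecast of 2.22 Å for C5-C9 is 0.12 Å shorter than the calculated value and counts as a hit.

Distances alone leave a further question: how far has each bond come? For that, the charges are IAO charges and the bond orders are of Wiberg's kind, in the IAO basis, at B3LYP-D3(BJ)/def2-SVP. The calculation finds C7-C2 with a bond order of 0.17 at the transition state and C5-C9 with a bond order of 0.26. C7-C2 has made 16% of its change in bond order, and C5-C9 has made 24% of its change in bond order. The blind forecast that C5-C9 would be further along than C7-C2 at the transition state has the numbers leaning in its favour: they put C5-C9 ahead, though not by enough on every measure for a firm call. Where on the path does the saddle point lie? The two forming bonds have made 20% of their change in bond order on average at the transition state, and this is an early transition state. Does the change come in stages? Along the path the bonds change in one stage.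

Which pairing of frontier orbitals lies closer? The gap from the HOMO of partner B to the LUMO of partner A at B3LYP-D3(BJ)/def2-SVP, 7.2 eV, is larger than the gap from the HOMO of partner A to the LUMO of partner B at B3LYP-D3(BJ)/def2-SVP, 5.1 eV.

How high is the climb? One convention comes ahead of any energy: unless something else is named, barriers are counted from the separated molecules and given in electronic energy, in the gas phase, at ωB97X-D/def2-TZVP//B3LYP-D3(BJ)/def2-SVP. Here the calculation gives a barrier of 3.0 kcal/mol above the separated molecules, in electronic energy at ωB97X-D/def2-TZVP//B3LYP-D3(BJ)/def2-SVP in the gas phase. The blind forecast of 9.0 kcal/mol for the barrier in electronic energy above the separated molecules at ωB97X-D/def2-TZVP//B3LYP-D3(BJ)/def2-SVP in the gas phase lies 6.0 kcal/mol over the calculated value. And where does the step end? It closes with a -75.2 kcal/mol reaction energy between the separate, relaxed molecules of the two sides, in electronic energy at ωB97X-D/def2-TZVP//B3LYP-D3(BJ)/def2-SVP in the gas phase.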